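`COC(=O)c1ccc(/[C:1]([CH3:7])=[CH:9]/[C:8](C)=[O:6])cc1`

The question: how high is the barrier of the step below at each level of theory applied to its structures, and how far does each level differ from the level at which those structures were found?

In the reactant, C1 bears three groups: the methyl group C7, a benzene ring with an ester group at the para position, and C9, to which it is double-bonded. C9 carries one hydrogen and is joined to C8. C8 is a carbonyl carbon, double-bonded to O6 and bearing a second methyl group. The step as drawn is `COC(=O)c1ccc(/[C:1]([CH3:7])=[CH:9]/[C:8](C)=[O:6])cc1>>COC(=O)c1ccc([C:1](=[CH2:7])/[CH:9]=[C:8](/C)[OH:6])cc1`. On the right, C7 has become a terminal methylene group on C1, and O6 is a hydroxyl oxygen on C8, which keeps its methyl group. Reading the two sides against each other, H7-C7 breaks and H7-O6 forms. In the same step, C7-C1 rises to a double bond, C1-C9 drops to a single bond, C9-C8 rises to a double bond and C8-O6 drops to a single bond.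

The step drawn here, read from left to right, is a [1,5] sigmatropic shift of hydrogen from a methyl group, cis to the carbonyl group, to the oxygen of an enone or enal, giving a dienol.

The saddle point and the minima on both sides were optimised at B3LYP-D3(BJ)/def2-SVP in the gas phase, and each other level named below is a single point on those structures. Energies need a convention: the level here is B3LYP-D3(BJ)/def2-SVP in the gas phase and the kind of energy electronic energy, save where another is named; a barrier is measured from the reactant at its lowest located minimum. What barrier belongs to the level of the optimisation, what do the other levels give, and how far apart do they stand?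

For the level of the optimisation, the calculation gives a 26.4 kcal/mol barrier at B3LYP-D3(BJ)/def2-SVP in the gas phase, in electronic energy, above the reactant at its lowest located minimum. The first single point, with the dispersion term left out of the level, comes to a 26.7 kcal/mol barrier at B3LYP/def2-SVP//B3LYP-D3(BJ)/def2-SVP in the gas phase, in electronic energy, above the reactant at its lowest located minimum. Restoring that term and changing the basis set yields a 29.9 kcal/mol barrier at B3LYP-D3(BJ)/6-31G(d)//B3LYP-D3(BJ)/def2-SVP in the gas phase, in electronic energy, above the reactant at its lowest located minimum. A further basis set with the same functional brings a 27.5 kcal/mol barrier at B3LYP-D3(BJ)/def2-TZVP//B3LYP-D3(BJ)/def2-SVP in the gas phase, in electronic energy, above the reactant at its lowest located minimum. A change of functional on that basis set then stands at a 25.2 kcal/mol barrier at PBE0-D3(BJ)/def2-TZVP//B3LYP-D3(BJ)/def2-SVP in the gas phase, in electronic energy, above the reactant at its lowest located minimum.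

Now the reaction energy, which needs the two minima alone. The level of the optimisation assigns the step a 9.8 kcal/mol reaction energy at B3LYP-D3(BJ)/def2-SVP in the gas phase, in electronic energy, between the reactant and the product, each at its lowest located minimum. The single points take the same order. The first has an 11.2 kcal/mol reaction energy at B3LYP/def2-SVP//B3LYP-D3(BJ)/def2-SVP in the gas phase, in electronic energy, between the reactant and the product, each at its lowest located minimum. Next stands a 14.1 kcal/mol reaction energy at B3LYP-D3(BJ)/6-31G(d)//B3LYP-D3(BJ)/def2-SVP in the gas phase, in electronic energy, between the reactant and the product, each at its lowest located minimum. The third single point arrives at a 9.2 kcal/mol reaction energy at B3LYP-D3(BJ)/def2-TZVP//B3LYP-D3(BJ)/def2-SVP in the gas phase, in electronic energy, between the reactant and the product, each at its lowest located minimum. The last comes out with an 8.5 kcal/mol reaction energy at PBE0-D3(BJ)/def2-TZVP//B3LYP-D3(BJ)/def2-SVP in the gas phase, in electronic energy, between the reactant and the product, each at its lowest located minimum.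

What remains is the size of the shifts in the barrier, taken in the same order of levels. At B3LYP-D3(BJ)/def2-SVP, in electronic energy, the D3(BJ) dispersion term moves the barrier, counted from the reactant at its lowest located minimum, by 0.3 kcal/mol, which counts as about the same. Among the single points with a changed basis set, going from B3LYP-D3(BJ)/def2-SVP to B3LYP-D3(BJ)/6-31G(d)//B3LYP-D3(BJ)/def2-SVP, in electronic energy in the gas phase, raises the barrier, counted from the reactant at its lowest located minimum, by 3.5 kcal/mol. For the change of functional, going from B3LYP-D3(BJ)/def2-SVP to PBE0-D3(BJ)/def2-TZVP//B3LYP-D3(BJ)/def2-SVP, in electronic energy in the gas phase, lowers the barrier, counted from the reactant at its lowest located minimum, by 1.2 kcal/mol.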